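Let me read the drawing first. The 2-chlorophenyl member runs as `F/[CH:1]=[CH:3]/[CH:9]=[CH2:6].Clc1ccccc1[CH:4]=[O:5]>>F[C@@H:1]1[CH:3]=[CH:9][CH2:6][O:5][C@@H:4]1c1ccccc1Cl`. The diene is `[CH2:6]=[CH:9]/[CH:3]=[CH:1]/F`: fluorine on C1, a methylene end at C6, and C3 and C9 in between. The aldehyde is `[O:5]=[CH:4]c1ccccc1Cl`: the aryl group sits on the carbonyl carbon C4, the chlorine stands on the ring position next to the point of attachment, and O5 is the carbonyl oxygen. The other member takes `CCCC=O` as its aldehyde, with the same diene. That is the one change: propyl in place of 2-chlorophenyl.

Where does it sit? Directly on C4, an atom that gains a bond. C1-C4 forms. C6-O5 forms. C4-O5 drops to a single bond, and so do C1-C3 and C6-C9. C3-C9 rises to a double bond. A ring of six atoms closes, with O5 in it. So the varied group stands on a reacting atom. I fix that as my starting point.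

What should the group do? The forecaster reasoned that the aryl ring would lower the carbonyl's accepting orbital through conjugation. It reasoned that the ortho chlorine would draw further electron density away by induction, and that C4 would then be more electrophilic toward C1. The forecaster thought the propyl chain would offer none of that activation, and that it would leave C4 less electrophilic. The forecaster judged that the ortho chlorine would carry a penalty near the forming C1-C4 bond, and that some conjugation would be lost at a pyramidalizing C4. It expected the activation to outweigh these costs. The forecaster concluded that the 2-chlorophenyl member would have the lower barrier, by a gap it also guessed.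

What follows is electronic energy at ωB97M-V/def2-TZVP on geometries from B3LYP-D3(BJ)/def2-SVP in the gas phase, with each barrier counted from the separated molecules, wherever nothing else is named. On the order of the two members, the blind forecast that the 2-chlorophenyl member would have the lower barrier holds: the barrier in electronic energy above the separated molecules at ωB97M-V/def2-TZVP//B3LYP-D3(BJ)/def2-SVP in the gas phase for the 2-chlorophenyl member, 25.7 kcal/mol, is lower than that for the propyl member, 27.4 kcal/mol. The blind forecast of 1.5 kcal/mol for the gap by which the 2-chlorophenyl member would lie below the other, both barriers taken in electronic energy above the separated molecules at ωB97M-V/def2-TZVP//B3LYP-D3(BJ)/def2-SVP in the gas phase, came out 0.2 kcal/mol too small, which counts as a hit.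

Now the effect of the swap on C4: the barrier in electronic energy above the separated molecules at ωB97M-V/def2-TZVP//B3LYP-D3(BJ)/def2-SVP in the gas phase of the propyl member lies 1.7 kcal/mol above that of the 2-chlorophenyl member.

Next I open each transition state. The charges are IAO charges and the bond orders are of Wiberg's kind, in the IAO basis, at B3LYP-D3(BJ)/def2-SVP. The group sits on C4. The bond to ask about is C1-C4, and beside it stands C6-O5. For the 2-chlorophenyl member I have an answer: at the transition state of the 2-chlorophenyl member, C6-O5 and C1-C4 are about equally far along. How evenly do the two forming bonds change in each member? The synchronicity at the transition state of the 2-chlorophenyl member, 0.97, is larger than that at the transition state of the propyl member, 0.89.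

I stay at the carbon that carries the group. What charge does C4 hold? The charge on C4 at the transition state of the 2-chlorophenyl member, 0.13 e, is more negative than that at the transition state of the propyl member, 0.16 e.

Then the remaining reacting atoms and the overall progress. The two members are about the same in the mean share of their change in bond order that the two forming bonds have made, the charge on C1, the charge on C6 and the charge on O5, all at the transition state. Where on the path do the saddle points stand? The transition state is central in both members.

Where does the step end? The reaction energy in electronic energy between the separate, relaxed molecules of the two sides at ωB97M-V/def2-TZVP//B3LYP-D3(BJ)/def2-SVP in the gas phase for the 2-chlorophenyl member, -26.3 kcal/mol, and that for the propyl member, -27.1 kcal/mol, are about the same.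

One last pair of barriers remains. The barrier in electronic energy above the separated molecules at B3LYP-D3(BJ)/def2-SVP in the gas phase for the 2-chlorophenyl member, 19.9 kcal/mol, is lower than that for the propyl member, 22.2 kcal/mol.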